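`C[CH2:7][OH:8].CC(C)(CC#N)[CH:9]=[O:5]>>C[CH:7]=[O:8].CC(C)(CC#N)[CH2:9][OH:5]`

`C[CH2:7][OH:8].COC(C)(C)[CH:9]=[O:5]>>C[CH:7]=[O:8].COC(C)(C)[CH2:9][OH:5]`

The two reactions shown share their class: either one, taken from left to right as drawn, is an uncatalysed transfer of two hydrogens from an alcohol to a carbonyl group.

Both the cyanomethyl member and the methoxy member have the same alcohol, `CCO`, on the left-hand side and the same aldehyde, `CC=O`, on the right-hand side. The second molecule on the left-hand side is an aldehyde in both reactions, with C9 as its carbonyl carbon and O5 as its oxygen, and on the right-hand side it has become a primary alcohol. In the cyanomethyl member that pair is `CC(C)(C=O)CC#N` and `CC(C)(CO)CC#N`; in the methoxy member it is `COC(C)(C)C=O` and `COC(C)(C)CO`.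

The right-hand side has two bonds that the left-hand side has not: H7-C9 and H8-O5. Two bonds are gone: H7-C7 and O8-H8. C7-O8 rises to a double bond, and C9-O5 drops to a single bond.

The one group that is changed is cyanomethyl in one member and methoxy in the other. On both sides it stands on the carbon next to C9, and that carbon is bonded to C9 as drawn. The group's attaching atom, a methylene carbon in the cyanomethyl member and an oxygen in the methoxy member, is two bonds from C9. It belongs to a different molecule from C7 and O8.

The reaction energies compared are electronic ones, from the single level B3LYP-D3(BJ)/def2-SVP; for both members the reaction energy is taken between the separate, relaxed molecules of the two sides, right-hand side less left-hand side; the same structures, those optimised in the gas phase, are used in both media; two reaction energies within 1.0 kcal/mol of each other are too close to call; otherwise the more negative one is named as the lower.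

Taken in the gas phase, the reaction energy is -1.5 kcal/mol in the cyanomethyl member's case and -4.2 kcal/mol in the methoxy member's: the methoxy member is lower in reaction energy by 2.7 kcal/mol.

For the reaction energy in a conductor-like polarizable continuum model of acetonitrile the calculation returns -2.2 kcal/mol for the cyanomethyl member and -3.8 kcal/mol for the methoxy member; the difference comes to 1.6 kcal/mol, and the lower value belongs to the methoxy member.

The difference, the methoxy member's reaction energy less the cyanomethyl member's, is itself a reaction energy: that of a formal exchange, the methoxy member's reaction run forwards and the cyanomethyl member's run backwards.

Between the gas phase and the conductor-like model of acetonitrile the shifts in reaction energy are -0.7 kcal/mol for the cyanomethyl member, +0.4 kcal/mol for the methoxy member; the difference was -2.7 kcal/mol and becomes -1.6 kcal/mol: a change of 1.1 kcal/mol.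

For this class the count runs over 242 pairs, which draw on 215 reactions: a pair's difference changes by a median of 0.5 kcal/mol, against 0.8 kcal/mol for a reaction energy alone, both as sizes; in eight pairs out of ten the change is 1.1 kcal/mol or less; a lower member can be named in the gas phase in 153 pairs: in the conductor-like model of acetonitrile the same member is lower in 143, the other in none, and the call is too close in 10; this pair was itself counted.

On a further pair from this class, the difference in the gas phase serves as the estimate in the conductor-like model of acetonitrile, to within 1.1 kcal/mol eight times out of ten; the lower member stays the lower in 143 of 153 pairs that can be ranked; the 0.5 kcal/mol of a difference compares with 0.8 kcal/mol for a reaction energy on its own: larger, though not double; agreement between the two settings is counted; the accuracy of the continuum model is a separate matter.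

The rule, applied to this pair, misses by 1.1 kcal/mol, within the 1.1 kcal/mol allowed; in the gas phase as in the conductor-like model of acetonitrile, the lower reaction energy belongs to the methoxy member.

How often such an estimate holds was counted on some computed cases of the class; for further cases it may hold less often.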